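`COC(=O)[C:3]1=[CH:2][CH:7]=[CH:1][CH2:6][S:4]1>>COC(=O)[C:3](/[CH:2]=[CH:7]\[CH:1]=[CH2:6])=[S:4]`

`Clc1cccc([C:3]2=[CH:2][CH:7]=[CH:1][CH2:6][S:4]2)c1>>Clc1cccc([C:3](/[CH:2]=[CH:7]\[CH:1]=[CH2:6])=[S:4])c1`

The two reactions drawn here belong to one class: read from left to right, each is a six-electron ring opening of a 2H-thiopyran, in which the bond from sulfur to the saturated ring carbon breaks, to an open-chain thiocarbonyl compound with a cis middle double bond.

Both the methoxycarbonyl member and the 3-chlorophenyl member start from a six-membered ring of one sulfur and five carbons. The ring atoms, in sequence, are S4, C3, C2, C7, C1 and C6, with C6 the methylene carbon bonded to S4. The reactants carry their ring double bonds at C2-C3 and C1-C7, joined through the single bond C7-C2. In both reactions S4-C6 breaks and the ring opens. S4-C3, C6-C1 and C7-C2 each rise to a double bond, while C2-C3 and C1-C7 each drop to a single bond. The one change between the members is the group on C3. In the methoxycarbonyl member, C3 bears a carbonyl carbon that carries a methoxy oxygen; in the 3-chlorophenyl member, it bears a benzene ring with chlorine meta to the bond to C3. C3 is bonded to S4, one end of the bond that breaks, and the group therefore sits next to that bond. Each product is an open chain with sulfur terminal on C3 as a thiocarbonyl, the group still on that carbon, and C6 now a methylene end.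

All barriers here are electronic energies in the gas phase; either member's barrier starts from the reactant at its lowest located minimum; no lower barrier is named where the two lie within 1.0 kcal/mol; the geometries come from B3LYP-D3(BJ)/def2-SVP for both levels. The methoxycarbonyl member's barrier stands at 34.7 kcal/mol and the 3-chlorophenyl member's at 33.1 kcal/mol at M06-2X/def2-TZVP: the 3-chlorophenyl member has the lower barrier, by 1.6 kcal/mol. At ωB97M-V/def2-TZVP the barrier is 35.8 kcal/mol for the methoxycarbonyl member and 33.8 kcal/mol for the 3-chlorophenyl member; between the two lies a gap of 2.0 kcal/mol, the 3-chlorophenyl member being the lower. Set against M06-2X/def2-TZVP, ωB97M-V/def2-TZVP moves the methoxycarbonyl member's barrier by +1.1 kcal/mol and the 3-chlorophenyl member's by +0.7 kcal/mol; the 3-chlorophenyl member's barrier less the methoxycarbonyl member's makes a gap of -1.6 kcal/mol before the change and of -2.0 kcal/mol after, a move of 0.4 kcal/mol. With 263 pairs of 242 reactions of this class counted, the sizes of the moves have these medians: 1.2 kcal/mol for a barrier, 0.2 kcal/mol for a gap; for eight of ten gaps the move is 0.4 kcal/mol or less; where the gap is called at M06-2X/def2-TZVP, in 154 pairs, the order holds at ωB97M-V/def2-TZVP in 148, turns in none and is too close to call in 6; this pair is one of those counted. As for a further pair of this class, the gap at ωB97M-V/def2-TZVP is usually found within 0.4 kcal/mol of the gap at M06-2X/def2-TZVP; a barrier by itself moves by 1.2 kcal/mol in the median, at least twice as far as a gap (0.2 kcal/mol); how true either level is lies outside these numbers. This pair's gap moves by 0.4 kcal/mol, within the allowance of 0.4 kcal/mol; the 3-chlorophenyl member has the lower barrier at M06-2X/def2-TZVP and at ωB97M-V/def2-TZVP alike: the order holds.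

How often such an estimate holds was counted on some computed cases of the class; for further cases it may hold less often.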